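`O=C1CC[N+:7](=[CH2:3])[N-:6]1.C1COC(C[C:9]#[CH:4])O1`

Two bonds have to be made, C3-C4 and N6-C9, in the reaction `O=C1CC[N+:7](=[CH2:3])[N-:6]1.C1COC(C[C:9]#[CH:4])O1>>O=C1CC[N:7]2[CH2:3][CH:4]=[C:9](CC3OCCO3)[N:6]12`. C3-N7 drops to a single bond, and C4-C9, drawn as a triple bond on the left, is a double bond on the right. As drawn, from left to right, this step is a 1,3-dipolar cycloaddition of an azomethine imine to an alkyne. The molecule `[CH2:3]=[N+:7]1CCC(=O)[N-:6]1` is a five-membered ring that holds a carbonyl group, two methylene groups and two adjacent nitrogen atoms. Its formal positive charge stands on N7, which also carries the exocyclic methylene carbon C3, and its formal negative charge stands on N6, the nitrogen bonded to the carbonyl carbon. In `[CH:4]#[C:9]CC1OCCO1` the triple bond is terminal: C4 bears the hydrogen, and C9 bears a methylene group that links it to a dioxolane ring. Across the arrow, N7 stays bonded to C3 and N6, so C3, C4, C9, N6 and N7 make up a new ring. In `O=C1CCN2CC=C(CC3OCCO3)N12` this new ring shares the nitrogen-nitrogen bond with the original ring, and the dioxolane ring stays as drawn.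

Energies and bond orders come from the calculation. Unless something else is named, an energy here is an electronic energy at B3LYP-D3(BJ)/def2-SVP in the gas phase and a barrier is counted from the complex of the two partners. Likewise, by bond order is meant the Wiberg bond order in the IAO basis, by charge the IAO charge. For this reaction, the path has a single stage. How high is the barrier? The calculation gives a barrier of 14.5 kcal/mol above the complex of the two partners, in electronic energy at B3LYP-D3(BJ)/def2-SVP in the gas phase. Beside it stands a barrier of 18.0 kcal/mol above the complex of the two partners, in electronic energy at ωB97M-V/def2-TZVP//B3LYP-D3(BJ)/def2-SVP in the gas phase. Where does the transition state lie on the way from one end to the other? 31% of the stretch of the path in which the bonds change lies before the transition state. How far have the two forming bonds come at that saddle point? At the transition state the two forming bonds stand, on average, at 28% of their change in bond order; under 40% counts as early and over 60% as late, so it is early; the per cent of the stretch measures something else, the place on the way. Which of the two, C3-C4 or N6-C9, has come further there? At the transition state, C3-C4 is further along than N6-C9. Do C3-C4 and N6-C9 change together or one after the other? Along the path C3-C4 changes before N6-C9.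

The atoms to look at on the way are C3 and C4: C3-C4 reaches half of its change at 37% of the stretch of the path in which the bonds change. The atoms to look at next are C3, C4, N6 and C9: 51% into the stretch of the path in which the bonds change, the electronic energy at B3LYP-D3(BJ)/def2-SVP in the gas phase stands at 5.8 kcal/mol above the complex of the two partners; C3-C4 is 1.73 Å long (bond order 0.78), N6-C9 is 2.29 Å long (0.38). At N6 and C9, N6-C9 reaches half of its change at 65% of the stretch of the path in which the bonds change. Again the atoms to look at are C3, C4, N6 and C9: 98% into the stretch of the path in which the bonds change, the electronic energy at B3LYP-D3(BJ)/def2-SVP in the gas phase stands at 37.3 kcal/mol below the complex of the two partners; C3-C4 is 1.52 Å long (bond order 1.00), N6-C9 is 1.52 Å long (0.96). At 98% of that stretch the path is not yet at its end: the energy there lies 13.9 kcal/mol above the minimum at the product end of the path. The step has a reaction energy that comes to -51.2 kcal/mol between the minima at the two ends of the path, in electronic energy at B3LYP-D3(BJ)/def2-SVP in the gas phase.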